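Start with the frontier orbitals of the two molecules in `C[C:4]#[N+:3][S-:7].C/[N:8]=[CH:6]/CC(F)F>>C[C:4]1=[N:3][S:7][C@@H:6](CC(F)F)[N:8]1C`: partner A is `C[C:4]#[N+:3][S-:7]`, which bears N3, C4 and S7, and partner B is `C/[N:8]=[CH:6]/CC(F)F`, which bears C6 and N8. Partner A has the HOMO of partner A at -5.7 eV at B3LYP-D3(BJ)/def2-SVP and the LUMO of partner A at -0.2 eV at B3LYP-D3(BJ)/def2-SVP. Partner B has the HOMO of partner B at -7.1 eV at B3LYP-D3(BJ)/def2-SVP and the LUMO of partner B at -0.5 eV at B3LYP-D3(BJ)/def2-SVP. Pairing each filled orbital with the empty orbital across the way, the gap from the HOMO of partner B to the LUMO of partner A at B3LYP-D3(BJ)/def2-SVP, 6.9 eV, is larger than the gap from the HOMO of partner A to the LUMO of partner B at B3LYP-D3(BJ)/def2-SVP, 5.3 eV.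

The step drawn here, read from left to right, is a 1,3-dipolar cycloaddition of a nitrile sulfide to an imine.

What must change in the drawn structures? Two bonds form, C4-N8 and S7-C6, and the product is a five-membered ring. C4-N3 is drawn triple in partner A and double in the product, and N8-C6 drops to a single bond. C4 and N8 each carry a methyl group, while C6 carries a hydrogen and a difluoroethyl chain. These groups stay in place through the step.

What does the saddle point look like? The calculation locates it with a single imaginary frequency of 280i cm-1, and the structure has lengths of 2.06 Å for C4-N8 and 2.91 Å for S7-C6 at the transition state. In the product the same two contacts appear as C4-N8 measuring 1.39 Å at the product end of the path and S7-C6 measuring 1.86 Å.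

How far has each bond come? Here, by bond order is meant the Wiberg bond order in the IAO basis, by charge the IAO charge, at B3LYP-D3(BJ)/def2-SVP. The two new contacts show C4-N8 with a bond order of 0.30 at the transition state and S7-C6 with a bond order of 0.18. In terms of progress, C4-N8 has made 26% of its change in bond order, and S7-C6 has made 18% of its change in bond order. The two bonds that lose order stand at C4-N3 with a bond order of 2.22 and N8-C6 with a bond order of 1.72.

Where on the path does this structure lie? On average the two forming bonds stand at 22% of their change in bond order, and this is an early transition state.

Which partner gives electrons on the way there? Partner B has given up 0.06 e of charge at the transition state, and partner A has taken up 0.06 e of charge at the transition state.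

Now the energies, for which the level is ωB97M-V/def2-TZVP//B3LYP-D3(BJ)/def2-SVP in the gas phase, the energies are given in electronic energy and a barrier is counted from the separated molecules, unless something else is named. What does it cost to bend each partner into its saddle-point shape? The electronic distortion energy of partner B at B3LYP-D3(BJ)/def2-SVP in the gas phase, 4.3 kcal/mol, is smaller than that of partner A, 14.1 kcal/mol. Against this cost stands an electronic interaction energy of -21.0 kcal/mol between the two distorted partners at the transition state at B3LYP-D3(BJ)/def2-SVP in the gas phase.

How high is the climb? The calculation arrives at a barrier of 2.1 kcal/mol at ωB97M-V/def2-TZVP//B3LYP-D3(BJ)/def2-SVP in the gas phase, in electronic energy, above the separated molecules.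

And where does the step end? The ring product lies at the end of the path, with a -48.2 kcal/mol reaction energy at ωB97M-V/def2-TZVP//B3LYP-D3(BJ)/def2-SVP in the gas phase, in electronic energy, between the separate, relaxed molecules of the two sides.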